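Bonds to make and break in `CC(=O)c1ccc([C:5]#[N+:8][S-:9])cc1.C[C:3]#[C:2]Br>>CC(=O)c1ccc(-[c:5]2[n:8][s:9][c:2](Br)[c:3]2C)cc1`: C5-C3 and S9-C2 are the two new ones. As drawn, from left to right, this step is a 1,3-dipolar cycloaddition of a nitrile sulfide to an alkyne. Nothing gets cut outright here. The other two bonds to watch are C5-N8 and C3-C2, each drawn triple on the left and each a ring bond of the product on the right. Taking the molecules one at a time: the nitrile sulfide is a three-atom chain, C5, N8, S9, with a formal plus on N8 and a formal minus on S9. C5 carries a benzene ring, and para to that attachment the ring bears an acetyl group. The other molecule is a bromoalkyne, with a methyl group on C3 and bromine on C2. Note the pairing as drawn: the carbon with the aryl group bonds to the carbon with the methyl group, and sulfur bonds to the carbon with bromine. The product is drawn neutral, with both formal charges gone. Its new ring has five members, C5, N8, S9, C2 and C3, and is an isothiazole. In that ring the aryl and methyl groups stand on adjacent carbons, and bromine stands on the carbon bonded to sulfur.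

As its zero a barrier has the separated molecules; every barrier here is an electronic energy at B3LYP-D3(BJ)/def2-SVP; no structure was relaxed in a solvent model: each such model acts on the gas-phase geometries as they are. In the gas phase this step's barrier is 11.2 kcal/mol; in a conductor-like polarizable continuum model of acetonitrile it is 12.8 kcal/mol: the change of medium shifts the barrier by +1.6 kcal/mol. Across the 413 steps counted in this class, the median shift of the barrier is +2.5 kcal/mol; eight of ten lie between +1.9 kcal/mol and +3.8 kcal/mol; this step is one of the counted; it lies below that span. If a further step of this class is in question, add 2.5 kcal/mol to its barrier in the gas phase to estimate the one in the conductor-like model of acetonitrile, plus or minus 1.3 kcal/mol, the farthest that the span runs from its median; the margin is as wide as the shift scatters in the class and says nothing of a model's accuracy; at 1.3 kcal/mol the margin is over half of the median's 2.5 kcal/mol: the rule says which way the barrier shifts rather than how far. Carried out on this step, the rule gives 11.2 kcal/mol plus 2.5 kcal/mol, that is 13.7 kcal/mol; the barrier computed in the conductor-like model of acetonitrile is 12.8 kcal/mol; the gap, 0.9 kcal/mol, lies inside the margin; the barrier in the gas phase, left as it is, lies 1.6 kcal/mol from the value computed in the conductor-like model of acetonitrile; a step past the span's end nearer the median may still be inside the margin, which goes by the longer side.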